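Student: The same diene and the same dienophile can give an endo or an exo adduct here; how high is each barrier, and what sets the two transition states apart?

Tutor: Start with what the drawings show. The diene is `C[C:1]1=[CH:8]C[CH:4]=[CH:5]1`, a ring of five carbon atoms with a methylene group between C8 and C4. The ends of its diene unit are C8 and C4, and the inner carbons are C1 and C5. A methyl group sits on C1, which is bonded to C8; C5 and C4 carry only hydrogen. The partner is `N#C/[CH:7]=[CH:9]\C#N`, whose carbons C7 and C9 each bear one cyano group, both on the same side of the double bond.

Now the bonds. C8-C7 forms and C4-C9 forms, in either path. Inside the diene, C8-C1 drops to a single bond, C5-C4 drops to a single bond, and C1-C5 rises to a double bond. In the partner, C7-C9 drops to a single bond. The reacting atoms make a ring of six atoms at the transition state. The fork lies only in the shape of that ring, and the paths go by the names endo and exo. The endo path ends at `C[C:1]1=[CH:5][C@@H:4]2C[C@H:8]1[C@H:7](C#N)[C@@H:9]2C#N`, the exo path at `C[C:1]1=[CH:5][C@H:4]2C[C@@H:8]1[C@H:7](C#N)[C@@H:9]2C#N`. The two products differ in the configuration at the bridgehead carbons C4 and C8 relative to the carbons that carry the cyano groups.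

Before any number, here is how a forecaster who saw only the structures went about it. The forecaster reasoned that the empty orbitals of the two cyano groups could overlap with the inner diene carbons in the endo arrangement. It reasoned that such overlap should stabilise the endo transition state. The forecaster thought that cyano groups are slender rods that would take up little room in either arrangement. It expected that the methyl group on C1 would come near the cyano group on C7 in the endo arrangement and would take away part of the advantage. Weighing the two effects, the forecaster expected that the endo path would have the lower barrier.

For the energies a convention is needed: what follows is electronic energy at ωB97M-V/def2-TZVP on geometries from B3LYP-D3(BJ)/def2-SVP in the gas phase wherever nothing else is named, with each barrier counted from the separated molecules. As to the two barriers, the blind forecast that the endo path would have the lower barrier does not hold: the barrier in electronic energy above the separated molecules at ωB97M-V/def2-TZVP//B3LYP-D3(BJ)/def2-SVP in the gas phase on the endo path, 9.1 kcal/mol, and that on the exo path, 9.8 kcal/mol, are about the same. In the calculation, the barrier in electronic energy above the separated molecules at ωB97M-V/def2-TZVP//B3LYP-D3(BJ)/def2-SVP in the gas phase of the exo path and that of the endo path lie 0.7 kcal/mol apart, which counts as about the same. The verdict on the fork is that the endo path and the exo path lie too close to name a winner.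

Next, how far along are the bonds at each saddle point? One more convention: bond orders are Wiberg bond orders in the IAO basis, at B3LYP-D3(BJ)/def2-SVP. On the position along the path, the transition state is early in both paths. The methyl group makes the two ends of the diene unlike, and that raises the question of the two new bonds. The calculation finds that at the endo transition state, C8-C7 and C4-C9 are about equally far along. Likewise, C8-C7 and C4-C9 are about equally far along at the exo transition state. Set side by side, the two paths are about the same in the mean share of their change in bond order that the two forming bonds have made, the share of its change in bond order that C8-C7 has made, the share of its change in bond order that C4-C9 has made and the synchronicity, all at the transition state.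

What of the product side? There, the reaction energy in electronic energy between the separate, relaxed molecules of the two sides at ωB97M-V/def2-TZVP//B3LYP-D3(BJ)/def2-SVP in the gas phase on the endo path, -34.4 kcal/mol, and that on the exo path, -33.5 kcal/mol, are about the same.

One thing remains to look at, the barriers at the level at which the geometries themselves were optimised. There the barrier in electronic energy above the separated molecules at B3LYP-D3(BJ)/def2-SVP in the gas phase on the endo path, 4.2 kcal/mol, is lower than that on the exo path, 5.3 kcal/mol.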